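In `[CH:3]#[N+:2][S-:6].c1coc([C:7]2=[CH:8]CCC2)n1>>c1coc([C@@:7]23CCC[C@@H:8]2[S:6][N:2]=[CH:3]3)n1`, the alkene carbon C7 carries the oxazole ring, attached through the ring carbon between oxygen and nitrogen, while C8 carries one hydrogen; both belong to the cyclopentene ring. In the other molecule, C3 carries one hydrogen and is bonded to N2, which bears the formal positive charge, and N2 is bonded to S6, which bears the formal negative charge. The bonds C3-C7 and S6-C8 form, N2-C3 drops from a triple to a double bond, and C7-C8 drops to a single bond. As drawn, from left to right, this step is a 1,3-dipolar cycloaddition of a nitrile sulfide to an alkene.

From these structures the forecaster reasoned that a high-energy dipole with a weak nitrogen-sulfur bond should face a low intrinsic barrier. The trisubstituted conjugated alkene would add a cost, and its conjugation with the oxazole ring should be lost in the transition state. For the overall change the forecaster reasoned that one pi bond and a charge-separated dipole would give way to two sigma bonds. The forecaster expected a large release of energy from this unstable dipole; it expected the quaternary centre and the lost conjugation to temper that release slightly.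

For the numbers that follow, the level is ωB97M-V/def2-TZVP//B3LYP-D3(BJ)/def2-SVP in the gas phase and the energies are given in electronic energy, unless something else is named; a barrier is counted from the separated molecules. The calculation finds a barrier of 7.3 kcal/mol in electronic energy above the separated molecules at ωB97M-V/def2-TZVP//B3LYP-D3(BJ)/def2-SVP in the gas phase. Concerning the barrier, the blind forecast of 12.0 kcal/mol for the barrier in electronic energy above the separated molecules at ωB97M-V/def2-TZVP//B3LYP-D3(BJ)/def2-SVP in the gas phase was 4.7 kcal/mol too high.

Zero-point energy is the energy of vibration that a molecule keeps at absolute zero. Once that term is included, the saddle point stands at a barrier of 8.6 kcal/mol in electronic energy with zero-point energy above the separated molecules at ωB97M-V/def2-TZVP//B3LYP-D3(BJ)/def2-SVP in the gas phase. Next comes a barrier of 7.8 kcal/mol in enthalpy above the separated molecules at ωB97M-V/def2-TZVP//B3LYP-D3(BJ)/def2-SVP in the gas phase. The free energy brings a barrier of 20.0 kcal/mol in free energy (harmonic, 1 atm) above the separated molecules at ωB97M-V/def2-TZVP//B3LYP-D3(BJ)/def2-SVP in the gas phase. The treatment of the low modes gives a barrier of 20.5 kcal/mol in free energy (low modes after Grimme, 1 atm) above the separated molecules at ωB97M-V/def2-TZVP//B3LYP-D3(BJ)/def2-SVP in the gas phase. On the other standard state, the harmonic treatment gives a barrier of 18.1 kcal/mol in free energy (harmonic, 1 M) above the separated molecules at ωB97M-V/def2-TZVP//B3LYP-D3(BJ)/def2-SVP in the gas phase. The low-mode treatment on that standard state gives a barrier of 18.6 kcal/mol in free energy (low modes after Grimme, 1 M) above the separated molecules at ωB97M-V/def2-TZVP//B3LYP-D3(BJ)/def2-SVP in the gas phase.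

Each of these counts begins at the separated molecules. The minimum at the reactant end of the path offers a second zero, the complex of the two partners. Counted from there, the saddle point has a barrier of 14.6 kcal/mol in electronic energy above the complex of the two partners at ωB97M-V/def2-TZVP//B3LYP-D3(BJ)/def2-SVP in the gas phase. The same zero gives a barrier of 13.8 kcal/mol in enthalpy above the complex of the two partners at ωB97M-V/def2-TZVP//B3LYP-D3(BJ)/def2-SVP in the gas phase. The free energy from this zero comes out as a barrier of 17.2 kcal/mol in free energy (harmonic, 1 atm) above the complex of the two partners at ωB97M-V/def2-TZVP//B3LYP-D3(BJ)/def2-SVP in the gas phase. Its low-mode counterpart is a barrier of 16.2 kcal/mol in free energy (low modes after Grimme, 1 atm) above the complex of the two partners at ωB97M-V/def2-TZVP//B3LYP-D3(BJ)/def2-SVP in the gas phase.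

The path then leads to the product. The step has a reaction energy in electronic energy between the minima at the two ends of the path at ωB97M-V/def2-TZVP//B3LYP-D3(BJ)/def2-SVP in the gas phase that comes to -43.6 kcal/mol. The same minima have a reaction energy in electronic energy between the minima at the two ends of the path at B3LYP-D3(BJ)/def2-SVP in the gas phase that comes to -33.1 kcal/mol. The two sides have a reaction energy in electronic energy between the separate, relaxed molecules of the two sides at ωB97M-V/def2-TZVP//B3LYP-D3(BJ)/def2-SVP in the gas phase that comes to -50.9 kcal/mol. The blind forecast of -45.0 kcal/mol for the reaction energy in electronic energy between the separate, relaxed molecules of the two sides at ωB97M-V/def2-TZVP//B3LYP-D3(BJ)/def2-SVP in the gas phase was 5.9 kcal/mol too high.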